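I read the groups off the drawing: `C[C:5](=[CH2:4])[C:1](F)=[CH2:9].Fc1c(F)c(F)c(C[CH:8]=[O:7])c(F)c1F>>C[C:5]1=[C:1](F)[CH2:9][C@H:8](Cc2c(F)c(F)c(F)c(F)c2F)[O:7][CH2:4]1`. C1 carries a fluorine. C5 carries a methyl group. C1 and C5 are joined, and each holds a methylene end by a double bond: C9 on C1, C4 on C5. In the other molecule O7 is double-bonded to C8. C8 carries one hydrogen. Next to C8 stands a methylene group bearing a benzene ring with five fluorines.

I commit to the bonds. C9-C8 forms. C4-O7 forms. C9-C1 drops to a single bond. C5-C4 drops to a single bond. C8-O7 drops to a single bond. C1-C5 rises to a double bond. The product ring holds C1, C5, C4, O7, C8 and C9, and its carbon-carbon double bond carries the fluorine and the methyl group. The transition state is endo, and its reacting atoms form a ring of six atoms. As drawn, from left to right, this step is a hetero-Diels-Alder reaction of a diene with a heterodienophile.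

Now the forecaster's reasoning, made blind. The forecaster judged the aldehyde an ordinary one with no acid on its oxygen. The forecaster thought the fluorinated ring would pull only mildly from one carbon away. The forecaster judged the pairing poorly matched. The forecaster reasoned that the strong carbon-oxygen pi bond and the poor overlap at oxygen would push the barrier up. The forecaster expected the swap of two pi bonds for two sigma bonds to release energy, but it thought the strong carbonyl pi bond would shrink that gain.

Now I need an energy. Unless something else is named, an energy here is an electronic energy at ωB97M-V/def2-TZVP on geometries from B3LYP-D3(BJ)/def2-SVP in the gas phase and a barrier is counted from the separated molecules. How high is the climb? The calculation gives a 23.8 kcal/mol barrier at ωB97M-V/def2-TZVP//B3LYP-D3(BJ)/def2-SVP in the gas phase, in electronic energy, above the separated molecules. Concerning that climb, the blind forecast of 28.0 kcal/mol for the barrier in electronic energy above the separated molecules at ωB97M-V/def2-TZVP//B3LYP-D3(BJ)/def2-SVP in the gas phase proved 4.2 kcal/mol too high.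

What do other levels give on these same geometries? With the saddle point and the minima on both sides kept as optimised at B3LYP-D3(BJ)/def2-SVP, the barrier in electronic energy above the separated molecules in the gas phase comes to 17.1 kcal/mol at B3LYP-D3(BJ)/def2-SVP, 24.6 kcal/mol at B3LYP/6-31G(d), 16.1 kcal/mol at B3LYP-D3(BJ)/6-31G(d), 23.0 kcal/mol at M06-2X/6-311+G(d,p) and 23.8 kcal/mol at ωB97M-V/def2-TZVP. I check the shifts one at a time. From B3LYP-D3(BJ)/def2-SVP to B3LYP/6-31G(d)//B3LYP-D3(BJ)/def2-SVP the barrier, counted from the separated molecules, rises by 7.5 kcal/mol; both barriers are in electronic energy in the gas phase. Likewise, from B3LYP-D3(BJ)/def2-SVP to M06-2X/6-311+G(d,p)//B3LYP-D3(BJ)/def2-SVP the barrier, counted from the separated molecules, rises by 5.9 kcal/mol; both barriers are in electronic energy in the gas phase.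

The medium comes next. I take the continuum models in turn. At B3LYP-D3(BJ)/def2-SVP, in electronic energy, a conductor-like polarizable continuum model of acetonitrile in place of the gas phase raises the barrier, counted from the separated molecules, by 1.8 kcal/mol. Next, at B3LYP-D3(BJ)/def2-SVP, in electronic energy, the SMD (solvation model based on density) continuum model of acetonitrile in place of the gas phase raises the barrier, counted from the separated molecules, by 1.4 kcal/mol. Then, at B3LYP-D3(BJ)/def2-SVP, in electronic energy, a conductor-like polarizable continuum model of toluene in place of the gas phase moves the barrier, counted from the separated molecules, by 0.9 kcal/mol: the two values count as about the same. Finally, at B3LYP-D3(BJ)/def2-SVP, in electronic energy, the SMD (solvation model based on density) continuum model of toluene in place of the gas phase moves the barrier, counted from the separated molecules, by 0.7 kcal/mol: the two values count as about the same.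

Where does the step lead? I start with a reaction energy of -21.5 kcal/mol at B3LYP-D3(BJ)/def2-SVP in the gas phase, in electronic energy, between the minima at the two ends of the path. I take a reaction energy of -23.5 kcal/mol at ωB97M-V/def2-TZVP//B3LYP-D3(BJ)/def2-SVP in the gas phase, in electronic energy, between the minima at the two ends of the path. I finish with a reaction energy of -29.6 kcal/mol at ωB97M-V/def2-TZVP//B3LYP-D3(BJ)/def2-SVP in the gas phase, in electronic energy, between the separate, relaxed molecules of the two sides. The blind forecast of -22.0 kcal/mol for the reaction energy in electronic energy between the separate, relaxed molecules of the two sides at ωB97M-V/def2-TZVP//B3LYP-D3(BJ)/def2-SVP in the gas phase proved 7.6 kcal/mol too high.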